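In `C[C:1](=O)[O:2]/[C:4](O)=[C:7](\C)O`, C1 carries a methyl group and a doubly bonded oxygen, and its remaining bond goes to O2. O2 sits on C4, which also bears a hydroxyl group. C4 is doubly bonded to C7, and C7 bears a methyl group and a hydroxyl group. The step as drawn is `C[C:1](=O)[O:2]/[C:4](O)=[C:7](\C)O>>C[C:1](=O)[C:7](C)(O)[C:4](O)=[O:2]`. Read across the arrow, C1-C7 forms and C1-O2 breaks, while C4-O2 rises to a double bond and C4-C7 drops to a single bond. At the transition state the reacting atoms form a ring of four atoms.

The forecaster reasoned that the hydroxyl groups on C4 and C7 would make the double bond between them rich in electrons. C7 was thought to attack C1 as in an addition to a carbonyl group. C1-O2 should give way only once C1-C7 was substantially made, with electrons flowing back from O2 into C4-O2. The forecaster expected a path in two stages, with C1-C7 changing before C1-O2 and a transition state around the middle. The forecaster reasoned that the ring of four atoms and the lost ester conjugation would make the step costly.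

None of that is taken on trust here, so on to the path itself. What follows is electronic energy at B3LYP-D3(BJ)/def2-SVP in the gas phase wherever nothing else is named, with each barrier counted from the minimum at the reactant end of the path. By bond order is meant the Wiberg bond order in the IAO basis, by charge the IAO charge.

How far apart do C1 and C7 stand on the climb, and does O2 still hold C1? 25% into the stretch of the path in which the bonds change, the electronic energy at B3LYP-D3(BJ)/def2-SVP in the gas phase stands at 26.6 kcal/mol above the minimum at the reactant end of the path; C1-C7 is 2.61 Å long (bond order 0.04), C1-O2 is 1.43 Å long (0.88).

Where does the saddle lie? The transition state comes at 48% of the stretch of the path in which the bonds change. What holds C1 there, C7 or O2? 48% into the stretch of the path in which the bonds change, the electronic energy at B3LYP-D3(BJ)/def2-SVP in the gas phase stands at 44.6 kcal/mol above the minimum at the reactant end of the path; C1-C7 is 2.32 Å long (bond order 0.22), C1-O2 is 1.88 Å long (0.36). Which bond is further along at that spot? C1-O2 is further along than C1-C7 at the transition state. The blind forecast that the transition state would be central holds: the two forming and breaking bonds have made 45% of their change in bond order at the transition state, on average: by that measure (under 40% early, over 60% late) it is central; where it lies on the way, in per cent of the stretch, is another measure.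

How high is the saddle? The calculation gives a barrier of 45.3 kcal/mol in electronic energy above the minimum at the reactant end of the path at ωB97M-V/def2-TZVP//B3LYP-D3(BJ)/def2-SVP in the gas phase. Beside it stands a barrier of 44.6 kcal/mol in electronic energy above the minimum at the reactant end of the path at B3LYP-D3(BJ)/def2-SVP in the gas phase. The blind forecast of 38.0 kcal/mol for the barrier in electronic energy above the minimum at the reactant end of the path at B3LYP-D3(BJ)/def2-SVP in the gas phase was 6.6 kcal/mol too low.

Which of C1-C7 and C1-O2 moves first? C1-O2 reaches half of its change at 41% of the stretch of the path in which the bonds change, and C1-C7 reaches half of its change at 66% of that stretch. The blind forecast that C1-C7 would change before C1-O2 along the path does not hold: along the path C1-C7 lags behind C1-O2. And the shape of the path? The forecast that the path would run in two stages does not hold: along the path the bonds change in one stage.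

What is left of C1-O2 near the close of the stretch, and how short has C1-C7 become? 99% into the stretch of the path in which the bonds change, the electronic energy at B3LYP-D3(BJ)/def2-SVP in the gas phase stands at 2.2 kcal/mol above the minimum at the reactant end of the path; C1-C7 is 1.65 Å long (bond order 0.82), C1-O2 is 2.63 Å long (0.02).

At 99% of that stretch the path is not yet at its end: the energy there lies 16.0 kcal/mol above the minimum at the product end of the path. The whole step has a reaction energy in electronic energy between the minima at the two ends of the path at B3LYP-D3(BJ)/def2-SVP in the gas phase that comes to -13.8 kcal/mol.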